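`C/[N+:5]([CH2-:9])=[CH:8]\C#N.C[C:6]#[C:1]Br>>C[N:5]1[CH2:9][C:1](Br)=[C:6](C)[C@@H:8]1C#N`

`C/[N+:5]([CH2-:9])=[CH:8]\C.C[C:6]#[C:1]Br>>C[N:5]1[CH2:9][C:1](Br)=[C:6](C)[C@@H:8]1C`

The two reactions shown share their class: either one, taken from left to right as drawn, is a 1,3-dipolar cycloaddition of an azomethine ylide to an alkyne.

The cyano member and the methyl member have one alkyne on their left-hand sides, with a methyl group on C6 and a bromine atom on C1. Each pairs it with an azomethine ylide whose nitrogen N5 carries a methyl group, the methylene end C9 and the carbon C8. On each right-hand side stands one molecule, with a five-membered ring of N5, C9, C1, C6 and C8. The right-hand side has two bonds that the left-hand side lacks: C8-C6 and C9-C1. The triple bond C6-C1 of the left-hand side stands as a ring double bond on the right. N5 and C8, joined by a double bond on the left, are joined by a single bond on the right. The formal positive charge on N5 and the formal negative charge on C9 are gone from the right-hand side. The one group that is changed is the group on C8: a cyano group in the cyano member, a methyl group in the methyl member. On both sides of each reaction it is bonded directly to C8, an atom whose bonds change. On the right-hand side, C8 is the ring atom bonded to N5 and C6.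

The structures of reactants and products were optimised once, at B3LYP-D3(BJ)/def2-SVP, and both levels use them; a reaction energy is, for both members, the difference between the separate, relaxed molecules of the two sides, left-hand side subtracted from right-hand side; only the level changes; the reaction energies stay electronic and in the gas phase; lower means further towards the negative; at 1.0 kcal/mol or less apart, two reaction energies are too close to call.

At M06-2X/def2-TZVP the reaction energy of the cyano member is -77.1 kcal/mol and that of the methyl member -92.9 kcal/mol; the two differ by 15.8 kcal/mol, with the methyl member the lower.

The cyano member's reaction energy at ωB97M-V/def2-TZVP amounts to -83.6 kcal/mol, the methyl member's to -98.6 kcal/mol; the methyl member's reaction energy is the lower of the two, by 15.0 kcal/mol.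

The methyl member's reaction energy less the cyano member's equals the energy of an exchange on paper, in which the methyl member's reaction runs forwards and the cyano member's backwards.

From M06-2X/def2-TZVP to ωB97M-V/def2-TZVP, -6.5 kcal/mol is the shift of the cyano member's reaction energy and -5.7 kcal/mol that of the methyl member's; the difference was -15.8 kcal/mol and becomes -15.0 kcal/mol: a change of 0.8 kcal/mol.

The count for this class covers 545 pairs built from 374 reactions: the median shift of a reaction energy is 5.4 kcal/mol in size, the median change of a difference 0.3 kcal/mol; eight in ten differences change by 0.9 kcal/mol or less; ranking is possible at M06-2X/def2-TZVP for 467 pairs: at ωB97M-V/def2-TZVP the ranking comes out the same in 461, opposite in none, too close to call in 6; that count includes this pair.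

For a pair of the class that was not counted, no correction is applied: the difference at M06-2X/def2-TZVP is taken over at ωB97M-V/def2-TZVP, and eight times out of ten that misses by 0.9 kcal/mol or less; the ranking is kept in 461 of 467 ranked pairs; for a single reaction energy the median shift is 5.4 kcal/mol, two times the difference's 0.3 kcal/mol or more; the counts compare one setting with the other and give no verdict on either level.

In this pair the difference changes by 0.8 kcal/mol, within the rule's 0.9 kcal/mol; at M06-2X/def2-TZVP as at ωB97M-V/def2-TZVP, the lower reaction energy belongs to the methyl member.

How often such an estimate holds was counted on some computed cases of the class; for further cases it may hold less often.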